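Two bonds have to be made in `CS(=O)(=O)[N:6]=[N+:2]=[N-:1].Brc1ccc(C[C:4]#[CH:3])cc1>>CS(=O)(=O)[n:6]1[n:2][n:1][c:4](Cc2ccc(Br)cc2)[cH:3]1`: N6-C3 forms and N1-C4 forms. Nothing has to be broken outright, yet two existing bonds give up bond order: C3-C4 is the triple bond of the alkyne and a ring bond in the product, and N2-N1 is the outer link of the azide chain and also a ring bond in the product.

Start with the left side. The azide is methanesulfonyl azide: a sulfonyl group carrying a methyl group, with sulfur bonded to N6. From N6 the chain runs through N2, which carries the formal plus charge, to N1, which carries the formal minus charge. The alkyne is terminal: C3 carries a hydrogen and C4 carries a methylene group, and that methylene links to a benzene ring with bromine para to it.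

Now join the pieces. The two ends of the azide chain, N6 and N1, meet the two alkyne carbons, and N2 stands between them in the new ring. Go round the product ring and you count N6, N2, N1, C4 and C3, five atoms. Nothing leaves: every atom of both reactants is in the product, and no metal or other reagent appears in the drawing.

The drawing pairs N6 with C3 and N1 with C4. That puts the sulfonyl group on the ring nitrogen next to the carbon that keeps its hydrogen, and the bromobenzyl group on the carbon next to N1. The carbon-bromine bond and the sulfonyl group are bystanders, since neither appears among the bonds that change.

What a chemist planning this wants to know is how high the barrier of this one step is.

Each number in a solvent rests on single points at the gas-phase geometries, in electronic energy at B3LYP-D3(BJ)/def2-SVP, and is set against the gas phase; the barrier is counted from the complex of the two partners; up to 0.5 kcal/mol counts as about the same. The calculation gives this step a barrier of 25.0 kcal/mol in the gas phase. For acetonitrile, the conductor-like model raises the barrier by 0.5 kcal/mol; SMD lowers it by 0.4 kcal/mol: both count as about the same as in the gas phase. For toluene, the conductor-like model raises the barrier by 0.3 kcal/mol; SMD lowers it by 1.2 kcal/mol: the first counts as about the same as in the gas phase. In the conductor-like model the barrier comes out about the same in acetonitrile and in toluene: 0.2 kcal/mol apart. Charges are IAO charges. The labelled atoms are N6, N2 and N1 of the azide chain and C3 and C4 of the alkyne; N6-C3 and N1-C4 form at them, and N2-N1 and C3-C4 change their bond order. The labelled atoms bear 0.24 e less charge, whatever its sign, at the transition state than at the reactant end of the path. Take 100 steps computed alike whose labelled atoms bear over 0.10 e less charge, signs aside, at the transition state: acetonitrile in the conductor-like model lowers the barrier in 31 of them, leaves it about the same in 35 and raises it in 34; this step is among the 35 with about the same barrier; in SMD acetonitrile leaves this step's barrier about the same.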